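The bonds to be made and broken are named by the atom labels of the reaction `Fc1ccccc1/[C:2]([CH:4]=[CH2:11])=[CH:10]/[CH:9]=[CH:6]\[CH3:5]>>Fc1ccccc1[C:2](=[CH:4]/[CH3:11])/[CH:10]=[CH:9]\[CH:6]=[CH2:5]`. As drawn, from left to right, this step is a [1,7]-sigmatropic hydrogen shift. The bond to be made is H5-C11 and the bond to be broken is H5-C5; every other change is a change of bond order along the carbon chain that joins C5 to C11. The reactant is an open-chain triene with an aryl substituent. Its chain of seven carbons runs C5, C6, C9, C10, C2, C4, C11. Its three double bonds are C6-C9, C10-C2 and C4-C11, and the single bonds C5-C6, C9-C10 and C2-C4 link them. C5 is a methyl carbon, and H5 is one of its three hydrogens. C11 is the methylene end of a vinyl group and bears two hydrogens. C6, C9, C10 and C4 each bear one hydrogen. C2 bears no hydrogen; its substituent is a phenyl ring with fluorine at the ortho position. As drawn, C4 and C9 stand cis across C10-C2, and C10 and C5 stand cis across C6-C9. The two ends of the chain, C5 and C11, are the carbons that exchange H5. C6-C9, C10-C2 and C4-C11 each drop to a single bond, while C5-C6, C9-C10 and C2-C4 each rise to a double bond. In the product, C5 is a methylene end with two hydrogens, C11 is a methyl carbon bearing the former H5, and the fluorophenyl ring on C2 now stands on the new double bond C2-C4.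
Counted from the reactant at its lowest located minimum: electronic energies, gas phase, geometries from B3LYP-D3(BJ)/def2-SVP throughout. This step's barrier is 22.0 kcal/mol at B3LYP-D3(BJ)/def2-SVP and 28.0 kcal/mol at ωB97M-V/def2-TZVP: it moves by +6.0 kcal/mol. That move has a median of +6.5 kcal/mol in its class (151 steps computed alike) and runs from +5.7 kcal/mol to +7.3 kcal/mol in eight of ten: this step lies inside that span. In eight of ten or more of these steps the class's median, added to the barrier at B3LYP-D3(BJ)/def2-SVP, gave the barrier at ωB97M-V/def2-TZVP to within 0.8 kcal/mol: on a next step of the class computed alike allow for that much. Held against this step: the sum, 28.5 kcal/mol, lies 0.5 kcal/mol from the barrier at ωB97M-V/def2-TZVP, 28.0 kcal/mol: inside the allowance.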